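Read from the drawing, `[CH2:5]=[N+:1]=[N-:9].O=[N+]([O-])c1ccc(C[C:3]#[CH:4])cc1>>O=[N+]([O-])c1ccc(C[C:3]2=[CH:4][N:9]=[N:1][CH2:5]2)cc1`, the two alkyne carbons differ in what they carry: C4 is a terminal carbon bearing one hydrogen, whereas C3 bears a methylene group, and that methylene links it to a benzene ring with a nitro group in the para position. The ring and its nitro group stand on no reacting atom; between them and C3 lies that one methylene carbon. The other molecule is diazomethane, a chain of three heavy atoms: C5 carries two hydrogens and no other group, N1 in the middle has a formal positive charge, and N9 at the end has a formal negative charge and carries no substituent. Two bonds form: C5-C3 joins the carbon end of the diazomethane to the alkyne carbon that bears the methylene link, and N9-C4 joins the terminal nitrogen to the alkyne carbon that bears hydrogen. In the same step, C5-N1 drops to a single bond and C3-C4 drops to a double bond. What is new in the product is a five-membered ring in which C5 is a ring methylene bonded to N1 and C3, C4 keeps its hydrogen and is bonded to N9, and the two nitrogens are neutral and doubly bonded to each other. This reaction's class has a card (a summary in numbers, counted over reactions of one class), which rests on 44 reactions of our own computing; each is, as drawn, a 1,3-dipolar cycloaddition of a diazo compound to an alkyne; without exception they pair a diazo compound with a terminal alkyne; the card takes, of each reaction, the path that bonds the substituted carbon of the alkyne to the carbon end of the dipole. Energies are electronic energies at ωB97M-V/def2-TZVP//B3LYP-D3(BJ)/def2-SVP in the gas phase; a barrier counts from the separated molecules. The card's barriers have a median of 15.3 kcal/mol; eight of ten lie between 12.3 kcal/mol and 18.8 kcal/mol. Estimating each member by the median of all the others gives a mean absolute error of 2.6 kcal/mol, and 55% of the members come out within two kcal/mol. Left out in its turn, this reaction is given 15.0 kcal/mol. The barrier that the calculation finds for this reaction is 16.8 kcal/mol. Against the card's middle eight tenths this barrier lies inside the span. The estimate is 1.8 kcal/mol too low; this miss is smaller than the card's mean error, 2.6 kcal/mol. At the saddle point, C5-C3 spans 2.24 Å to 2.34 Å over the card's middle eight tenths, is estimated at 2.27 Å and calculated at 2.24 Å; N9-C4 spans 2.12 Å to 2.33 Å over the card's middle eight tenths, is estimated at 2.30 Å and calculated at 2.33 Å.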